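Start with what you can read off the drawing, here for the methoxy member: `COC(=O)[N-:9][N+:4](C)=[CH2:1].N#CC[C:8]#[CH:6]>>COC(=O)[N:9]1[N:4](C)[CH2:1][CH:6]=[C:8]1CC#N`. What sits at the reacting atoms? C1 is a methylene end, N4 carries a methyl group, and N9 carries a carbonyl group with a methoxy group on it. The partner `[CH:6]#[C:8]CC#N` offers its alkyne carbons C6 and C8, with a cyanomethyl group on C8. C1-C6 and N9-C8 form. The product `COC(=O)N1C(CC#N)=CCN1C` holds a five-membered ring.

Now take the phenyl member's reactant, `[CH2:1]=[N+:4](C)[N-:9]C(=O)c1ccccc1`. What has changed? Only the group on the carbonyl carbon: phenyl for methoxy. That carbon is bonded to N9, and the varied group stands on the carbon, with N9 as its nearest reacting atom.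

What would you guess from the structures alone? The forecaster reasoned that the methoxy oxygen would pass its lone pair into the carbonyl and weaken that group's pull on N9. That should leave N9 with more of its negative charge and make its bond to C8 easier to form. The phenyl group was expected to donate only weakly, and the forecaster reasoned that the carbonyl would then pull harder on N9. Such a reactant should be less nucleophilic and should pay more to distort, and its barrier should be the higher one. The forecaster expected the methoxy member to have the lower barrier and it guessed a figure for the gap.

The setting, unless another is named: electronic energy, ωB97M-V/def2-TZVP//B3LYP-D3(BJ)/def2-SVP, the gas phase, with a barrier measured from the separated molecules. First the direction: the blind forecast that the methoxy member would have the lower barrier holds: the barrier in electronic energy above the separated molecules at ωB97M-V/def2-TZVP//B3LYP-D3(BJ)/def2-SVP in the gas phase for the methoxy member, 5.1 kcal/mol, is lower than that for the phenyl member, 10.4 kcal/mol. The blind forecast of 1.5 kcal/mol for the gap by which the methoxy member would lie below the other, both barriers taken in electronic energy above the separated molecules at ωB97M-V/def2-TZVP//B3LYP-D3(BJ)/def2-SVP in the gas phase, came out 3.8 kcal/mol too small. Going from the methoxy member to the phenyl member, the barrier in electronic energy above the separated molecules at ωB97M-V/def2-TZVP//B3LYP-D3(BJ)/def2-SVP in the gas phase of the phenyl member lies 5.3 kcal/mol above that of the methoxy member.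

Now look at each transition state. By bond order is meant the Wiberg bond order in the IAO basis, by charge the IAO charge, at B3LYP-D3(BJ)/def2-SVP. You should ask about N9-C8, then about C1-C6, and then about the charges on the reacting atoms. Here, the two members are about the same in the mean share of their change in bond order that the two forming bonds have made, the charge on C1, the charge on N9, the charge on C6 and the charge on C8, all at the transition state. And the position along the path? The transition state is early in both members.

How evenly do the two forming bonds change? The synchronicity at the transition state of the methoxy member, 0.85, is larger than that at the transition state of the phenyl member, 0.76.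

Where does the step end? The reaction energy in electronic energy between the separate, relaxed molecules of the two sides at ωB97M-V/def2-TZVP//B3LYP-D3(BJ)/def2-SVP in the gas phase for the methoxy member, -71.0 kcal/mol, is lower than that for the phenyl member, -63.7 kcal/mol.

Lastly, turn to the level that gave the geometries: the barrier in electronic energy above the separated molecules at B3LYP-D3(BJ)/def2-SVP in the gas phase for the phenyl member, 4.8 kcal/mol, is higher than that for the methoxy member, -0.5 kcal/mol.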